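The forecaster had the drawn structures, the list of bonds that change, the level and the medium, and nothing from the calculation: no energy, no length, no charge. The drawing a chemist would start from is this: `C/[N:9]=[N+:3](\C)[N-:2]C(=O)C(F)F.C[C:8]#[CH:1]>>C[N:9]1[N:3](C)[N:2](C(=O)C(F)F)[C:8](C)=[CH:1]1`. The step drawn here, read from left to right, is a 1,3-dipolar cycloaddition of an azimine to an alkyne. Partner A is `C/[N:9]=[N+:3](\C)[N-:2]C(=O)C(F)F`, which bears N2, N3 and N9, and partner B is `[CH:1]#[C:8]C`, which bears C1 and C8.

Start with what the drawing shows. Partner A is a chain of three nitrogens. N9 carries a methyl group and is double-bonded to N3, which carries a second methyl group and a formal positive charge. N2 carries the formal negative charge and the difluoroacetyl group. In partner B, C8 carries the methyl group, and C1 is the end of the triple bond and carries a hydrogen. Two bonds form, N9-C1 and N2-C8, and they close a ring of five atoms: N9, N3, N2, C8 and C1. In the product C1 and C8 stay joined by a double bond, and N9-N3 drops to a single bond.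

From these drawings the forecaster built its picture. The forecaster reasoned that the difluoroacetyl group would pull the negative charge of N2 into its carbonyl. It reasoned that N9, with only a methyl group, would be the more nucleophilic end of partner A, which is probably mistaken: in this acyl azimine N9 is more likely the electrophilic end. The forecaster expected the methyl group on C8 to make C1 the carbon readier to accept electron density, which is probably also mistaken, since a methyl group tends to make the terminal carbon the more nucleophilic one. It expected the main contact to be between N9 and C1. N9-C1 should therefore be the shorter of the two new bonds at the saddle point, and N2-C8 should be the longer.

For the height of the climb, the forecaster weighed three things. It thought that partner A would be a reactive, poorly stabilised dipole. It expected partner B to be an unactivated alkyne that would pay in energy to bend its substituents out of line. It also expected the difluoroacetyl group to lower the highest occupied orbital of partner A and to slow the reaction slightly. The forecaster concluded that these would balance, and it guessed a figure for the barrier. The forecaster reasoned that the new bonds would still be long and the ring only partly organised at the saddle point, so the transition state should lie central on the path.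

Now to the calculation. The path has a single stage, and its saddle point has a single imaginary frequency of 385i cm-1. At the terminal carbon the optimised structure has N9-C1 measuring 2.05 Å at the transition state. The forecast of 2.15 Å for N9-C1 came out 0.10 Å too long, which counts as a hit. At the methyl-bearing carbon the computed geometry has N2-C8 measuring 2.28 Å. The forecast of 2.35 Å for N2-C8 came out 0.07 Å too long, which counts as a hit. The finished ring closes with N9-C1 measuring 1.40 Å at the product end of the path and N2-C8 measuring 1.45 Å.

How far have the bonds come at the saddle point? The charges are IAO charges and the bond orders are of Wiberg's kind, in the IAO basis, at B3LYP-D3(BJ)/def2-SVP. The two new bonds appear with N9-C1 with a bond order of 0.39 at the transition state and N2-C8 with a bond order of 0.26. The bonds of the old framework stand at C1-C8 with a bond order of 2.46, N9-N3 with a bond order of 1.33 and N3-N2 with a bond order of 1.22. N9-C1 stands at 35% of its change in bond order, and N2-C8 stands at 26% of its change in bond order. The two forming bonds have made 30% of their change in bond order on average. The blind forecast that the transition state would be central does not hold: the saddle point is early.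

The frontier orbitals come next. The calculation places the HOMO of partner B at -7.3 eV at B3LYP-D3(BJ)/def2-SVP and the LUMO of partner A at -2.1 eV at B3LYP-D3(BJ)/def2-SVP. The gap from the HOMO of partner A to the LUMO of partner B at B3LYP-D3(BJ)/def2-SVP, 8.1 eV, is larger than the gap from the HOMO of partner B to the LUMO of partner A at B3LYP-D3(BJ)/def2-SVP, 5.2 eV. Which way does charge move between the partners? Partner B has given up 0.04 e of charge at the transition state, and partner A has taken up 0.04 e of charge at the transition state.

That leaves the energies. Unless something else is named, an energy here is an electronic energy at ωB97M-V/def2-TZVP on geometries from B3LYP-D3(BJ)/def2-SVP in the gas phase, and a barrier is counted from the complex of the two partners. What does it cost to bend the two partners into their saddle-point shapes, and what comes back from their contact? The 11.0 kcal/mol of electronic energy to distort partner A, the 10.0 kcal/mol of electronic energy to distort partner B and the electronic interaction energy of -15.5 kcal/mol between them add up to the barrier of 5.5 kcal/mol in electronic energy above the separated molecules at B3LYP-D3(BJ)/def2-SVP in the gas phase. Over the whole step the calculation has a reaction energy of -49.9 kcal/mol in electronic energy between the minima at the two ends of the path at ωB97M-V/def2-TZVP//B3LYP-D3(BJ)/def2-SVP in the gas phase. The climb to the saddle point comes out as a 17.7 kcal/mol barrier in electronic energy above the complex of the two partners at ωB97M-V/def2-TZVP//B3LYP-D3(BJ)/def2-SVP in the gas phase. The blind forecast of 18.0 kcal/mol for the barrier in electronic energy above the complex of the two partners at ωB97M-V/def2-TZVP//B3LYP-D3(BJ)/def2-SVP in the gas phase came out 0.3 kcal/mol too high, which counts as a hit.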